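The first structure is `C/C(=C\N)CN(C)C=O`, with labels `C[N:9](C/[C:6](=[CH:4]/N)[CH3:1])[CH:10]=[O:8]`. As drawn it is an acyclic tertiary formamide. N9 carries three things: a methyl group, the formyl carbon C10 (which has a double bond to O8 and one hydrogen), and a methylene group. That methylene is bonded to C6. C6 is one carbon of a carbon-carbon double bond whose partner is C4. C6 also carries the methyl carbon C1, and H1 is one of the hydrogens on C1. C4 carries one hydrogen and an amino group.

Which of several like atoms carries a label into the next step is our convention, no finding; otherwise an atom keeps its label throughout. From the first structure to the last, by the labels: C10-C4, N9-C6 and O8-H1 are there at the end and were not at the start; N9-C10, C1-H1 and C6-C4 were there at the start and are not at the end.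

Questions to keep in mind while reading on. Which of these changes belongs to which step? What does the molecule between the two steps look like? How high is each barrier, and where is the top of the whole road?

Now the first step. In step 1 C10-C4 and N9-C6 form and N9-C10 breaks. That gives `CN1CC1(C)C(N)C=O`, with labels `C[N:9]1C[C:6]1([CH:4](N)[CH:10]=[O:8])[CH3:1]`. Reading the drawing: N9 has given up the formyl group and is bonded to C6. N9, the methylene carbon and C6 make a three-membered ring, and the methyl group on N9 is kept. C6 has four single bonds: to N9, to the ring methylene, to the methyl carbon C1 and to C4. The formyl group sits on C4, which also holds the amino group and one hydrogen. C6-C4 drops to a single bond. One molecule in, one molecule out. The amide of the reactant is an aldehyde in the product.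

At the saddle point the reacting atoms C10, C4, C6 and N9 form a ring of four atoms. How long are the three changing bonds there? The optimised geometry has 1.77 Å for C10-C4 and 1.87 Å for N9-C6 and 1.58 Å for N9-C10 at the saddle point of step 1. A note on terms: by bond order is meant the Wiberg bond order in the IAO basis, by charge the IAO charge, at B3LYP-D3(BJ)/def2-SVP on the data set's geometries. How much bond is there in each? In the computed picture stand C10-C4 with a bond order of 0.63 at the saddle point of step 1 and N9-C6 with a bond order of 0.45, beside N9-C10 with a bond order of 0.77. The fourth edge of that ring comes out as C6-C4 with a bond order of 1.15.

What does this cost in energy?

At B3LYP-D3/TZVP in the gas phase, all energies are electronic energies, without zero-point or thermal corrections; a barrier counts from the side before its step, each molecule optimised on its own. The energies are the RGD1 data set's own, at B3LYP-D3/TZVP; the set tied each saddle point to its reaction by a trained classifier and reports no path followed from any of them at a DFT level; bond orders and charges are ours, at B3LYP-D3(BJ)/def2-SVP on its geometries.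

For this rearrangement the calculation gives a barrier of 75.0 kcal/mol for step 1. Its two sides are set apart by a reaction energy of 36.1 kcal/mol for step 1. Standing at this product, which direction costs what? From the product of step 1 the way back is lower than the way on: 38.9 kcal/mol back over step 1's saddle point, 53.9 kcal/mol on over step 2's.

Now the second step. In step 2 O8-H1 forms and C1-H1 and C6-C4 break. Where do these atoms sit in the drawn reactant? H1 is on C1, C1 on C6, C6 on C4, C4 on C10, and C10 has its double bond to O8: a string of six atoms, counting the hydrogen. At the saddle point the reacting atoms form a ring of six atoms.

The product side is two molecules, `C=C1CN1C` and `N/C=C/O`, with labels `C[N:9]1C[C:6]1=[CH2:1]` and `N/[CH:4]=[CH:10]/[OH:8]`. In the ring fragment the three-membered ring of N9, the methylene carbon and C6 is kept, methyl group on nitrogen included. C6-C1 rises to a double bond, which puts a methylene group outside the ring on C6. In the enol fragment C10-C4 rises to a double bond and C10-O8 drops to a single bond. O8 carries the former H1 as a hydroxyl group, and the amino group stays on C4. The aldehyde of the reactant is an enol in the product.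

How does the saddle point look along the six-atom ring? The optimised structure shows 1.23 Å for O8-H1 and 1.37 Å for C1-H1 and 2.43 Å for C6-C4 at the saddle point of step 2. For the three bonds that form or break, the bond orders are O8-H1 with a bond order of 0.43, C1-H1 with a bond order of 0.45 and C6-C4 with a bond order of 0.22. For the three bonds that change their order, I note C6-C1 with a bond order of 1.36, C10-C4 with a bond order of 1.48 and C10-O8 with a bond order of 1.29.

In energy this fragmentation comes with a barrier of 53.9 kcal/mol for step 2. Computed alongside it is a reaction energy of 40.0 kcal/mol for step 2. For the opposite direction there is a reverse barrier of 13.9 kcal/mol for step 2.

Both steps are told; now the whole road.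

Each step is an entry of its own in the data set; we have joined them: one entry's product is the next entry's reactant, and its energies in the two entries agree within 0.05 kcal/mol. Whether a molecule would take this road, the numbers do not say.

How the height of the second saddle point is made: the product of step 1 lies 36.1 kcal/mol above the starting molecule; step 2's barrier is 53.9 kcal/mol; so its saddle point lies 90.0 kcal/mol above the starting molecule. On the top of the road: the highest point of this chain is the saddle point of step 2, 90.0 kcal/mol above the starting molecule. On where the road stops: this chain ends 76.1 kcal/mol above the starting molecule. And on the two ways of asking which number counts: the largest barrier is step 1's, 75.0 kcal/mol; the largest rise, 90.0 kcal/mol, runs from the starting molecule to step 2's saddle point: judged by electronic energy, no step of this chain is called the slowest.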